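Question: which bonds change when `CC#CC(C)C` gives `C=C=C1C[C@@H]1C` and `[H][H]`, what does the saddle point look like, and how high is the barrier?

The labelled reaction is `CC([C:1]#[C:4][CH3:3])[CH3:6]>>C[C@@H]1[C:1](=[C:4]=[CH2:3])[CH2:6]1.[H][H]`. In the reactant a triple bond joins C1 and C4. C4 carries the methyl carbon C3, and H3 is one of its hydrogens. C1 is bonded to a tertiary carbon that carries two methyl groups; one of them is C6, with H6 on it. Only carbon and hydrogen sit on or next to the reacting atoms. Two bonds break, C3-H3 and C6-H6, and two bonds form, H3-H6 and C1-C6. The new carbon-carbon bond closes a three-membered ring in the product, and C1, C4 and C3 are drawn there as two cumulated double bonds.

The forecaster reasoned that two strong bonds to hydrogen would have to stretch with nothing polar to help them. It thought that the product side would be costly and that the linear chain would have to bend sharply for the two hydrogens to meet. It expected the barrier to be very high for these reasons, trimmed a little for the kind of functional and for the enthalpy correction. The forecaster pictured the hydrogen transfer as the main motion, so it expected a dihydrogen unit stretched only slightly beyond its final length. The ring closure should need only a swing of the carbon skeleton, the forecaster argued, and it expected C1-C6 to have shortened only a little from the reactant. It concluded that H3-H6 would be further along than C1-C6 at the transition state.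

The saddle point and the energies at B97-D3/def2-mSVP are those of the data set of Grambow, Pattanaik and Green: enthalpies in the gas phase, each side as the set optimised it, the molecules of a side together as one complex. The set checked that the motion of the imaginary mode fits the bonds that change and reports no path followed down from the saddle point. Bond orders (Wiberg, IAO basis) and IAO charges are ours, at B3LYP-D3(BJ)/def2-SVP on the set's geometries, as is any energy named at that level.

The reacting atoms form a ring of six atoms at the saddle point, and the optimised structure has H3-H6 at 0.90 Å and C1-C6 at 1.89 Å and C6-H6 at 1.69 Å and C3-H3 at 1.59 Å at the transition state. On the new bond between the hydrogens: the forecast of 0.95 Å for H3-H6 came out 0.05 Å too long, which counts as a hit. For the ring-closing distance, the forecast of 2.20 Å for C1-C6 came out 0.31 Å too long. How far has each bond come? Among the forming bonds, H3-H6 stands at 60% of its change in bond order, and C1-C6 stands at 49% of its change in bond order. The blind forecast that H3-H6 would be further along than C1-C6 at the transition state has the numbers leaning in its favour: they put H3-H6 ahead, though not by enough on every measure for a firm call. As for the two bonds to hydrogen, at the transition state, C6-H6 and C3-H3 are about equally far along. Over all four, the four forming and breaking bonds have made 60% of their change in bond order on average at the transition state, and the transition state is late.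

How high is the climb? The calculation finds a barrier above the reactant that comes to 82.8 kcal/mol. The blind forecast of 98.0 kcal/mol for the barrier came out 15.2 kcal/mol too high. Comparing the two sides yields a reaction energy that comes to 38.8 kcal/mol. The way back has a 44.1 kcal/mol reverse barrier above the products' complex.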